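The ring in which the bonds change holds six reacting atoms at the saddle point of this step: `Cl/[CH:7]=[CH:4]/[CH:5]=[CH2:6].CN(C)C(=O)C[CH:3]=[O:2]>>CN(C)C(=O)C[C@H:3]1[C@@H:7](Cl)[CH:4]=[CH:5][CH2:6][O:2]1`. The step drawn here, read from left to right, is a hetero-Diels-Alder reaction of a diene with a heterodienophile. Reading the drawing, `[CH2:6]=[CH:5]/[CH:4]=[CH:7]/Cl` contributes the chain C7, C4, C5, C6, with chlorine on C7, and `CN(C)C(=O)C[CH:3]=[O:2]` contributes C3 and O2, with the dimethylamide side chain reaching C3 through a methylene group. Across the ring, C7-C3 and C6-O2 form. C4-C5 rises to a double bond. C3-O2, C7-C4 and C5-C6 each drop to a single bond. The drawn product `CN(C)C(=O)C[C@@H:3]1[O:2][CH2:6][CH:5]=[CH:4][C@@H:7]1Cl` is a six-membered ring that holds O2, with chlorine on C7 and the side chain on C3.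

The saddle point has the endo shape. It and the minima on both sides were optimised at B3LYP-D3(BJ)/def2-SVP, and each other level in this discussion is a single point on those geometries. How high is the barrier at each level, what reaction energy goes with it, and how far apart do the numbers lie from level to level? What follows is electronic energy at B3LYP-D3(BJ)/def2-SVP in the gas phase, with each barrier counted from the separated molecules, wherever nothing else is named. The calculation arrives at a barrier that comes to 19.4 kcal/mol above the separated molecules, in electronic energy at B3LYP-D3(BJ)/def2-SVP in the gas phase. The whole step comes out with a -29.6 kcal/mol reaction energy between the separate, relaxed molecules of the two sides, in electronic energy at B3LYP-D3(BJ)/def2-SVP in the gas phase.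

The single point at PBE0-D3(BJ)/def2-TZVP comes next. It yields a barrier that comes to 21.2 kcal/mol above the separated molecules, in electronic energy at PBE0-D3(BJ)/def2-TZVP//B3LYP-D3(BJ)/def2-SVP in the gas phase. For the whole step, this single point carries a -31.7 kcal/mol reaction energy between the separate, relaxed molecules of the two sides, in electronic energy at PBE0-D3(BJ)/def2-TZVP//B3LYP-D3(BJ)/def2-SVP in the gas phase. Going from B3LYP-D3(BJ)/def2-SVP to PBE0-D3(BJ)/def2-TZVP//B3LYP-D3(BJ)/def2-SVP, in electronic energy in the gas phase, raises the barrier, counted from the separated molecules, by 1.8 kcal/mol.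

The remaining single point is the one at ωB97M-V/def2-TZVP. Its result for the saddle point is a barrier that comes to 25.4 kcal/mol above the separated molecules, in electronic energy at ωB97M-V/def2-TZVP//B3LYP-D3(BJ)/def2-SVP in the gas phase. The whole step here shows a -30.5 kcal/mol reaction energy between the separate, relaxed molecules of the two sides, in electronic energy at ωB97M-V/def2-TZVP//B3LYP-D3(BJ)/def2-SVP in the gas phase. Going from B3LYP-D3(BJ)/def2-SVP to ωB97M-V/def2-TZVP//B3LYP-D3(BJ)/def2-SVP, in electronic energy in the gas phase, raises the barrier, counted from the separated molecules, by 6.0 kcal/mol.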